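`C/[N+:5]([CH2-:3])=[CH:1]\C#N.C1CC1[CH:8]=[CH2:6]>>C[N:5]1[CH2:3][C@H:8](C2CC2)[CH2:6][C@@H:1]1C#N`

`C/[N+:5]([CH2-:3])=[CH:1]\C#N.CC(C)(C)[CH:8]=[CH2:6]>>CC(C)(C)[C@@H:8]1[CH2:3][N:5](C)[C@H:1](C#N)[CH2:6]1`

The pair shown is made of two reactions of a single class: each time, from left to right as drawn, a 1,3-dipolar cycloaddition of an azomethine ylide to an alkene.

Both reactions start from one and the same ylide, `[CH2-:3]/[N+:5](C)=[CH:1]/C#N`. Its positively charged nitrogen N5 is bonded to C1, which carries the cyano group, and to C3, a negatively charged methylene end. The second molecule on the left-hand side is an alkene with a double bond between C8 and the methylene end C6: `[CH2:6]=[CH:8]C1CC1` in the cyclopropyl member and `[CH2:6]=[CH:8]C(C)(C)C` in the tert-butyl member. The right-hand side holds one molecule, with a five-membered nitrogen ring and no formal charges: `C[N:5]1[CH2:3][C@H:8](C2CC2)[CH2:6][C@@H:1]1C#N` in the cyclopropyl member and `C[N:5]1[CH2:3][C@@H:8](C(C)(C)C)[CH2:6][C@H:1]1C#N` in the tert-butyl member. Its ring atoms are N5, C3, C8, C6 and C1. In both reactions the new bonds are C1-C6 and C3-C8. C6-C8 drops to a single bond, and the carbon-nitrogen double bond of the ylide is a single bond on the right-hand side. No link between two atoms is cut. The one group that is changed is the group on C8: cyclopropyl in one member, tert-butyl in the other. On each side it is bonded directly to C8, an atom whose bonds change.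

Reaction energies are ranked with their signs, the more negative being the lower, and not ranked at 1.0 kcal/mol or less apart; either member's reaction energy is a difference between the separate, relaxed molecules of the two sides: right-hand side less left-hand side; the four numbers rest on the structures optimised in the gas phase; the four reaction energies are electronic energies, computed at B3LYP-D3(BJ)/def2-SVP. The cyclopropyl member has a reaction energy of -57.1 kcal/mol in the gas phase, the tert-butyl member one of -57.8 kcal/mol, 0.7 kcal/mol from each other: no lower member is named. The reaction energies in a conductor-like polarizable continuum model of toluene are -54.3 kcal/mol (the cyclopropyl member) and -55.4 kcal/mol (the tert-butyl member); the difference comes to 1.1 kcal/mol, and the lower value belongs to the tert-butyl member. The difference, the tert-butyl member's reaction energy less the cyclopropyl member's, is what a formal exchange would cost or give: the tert-butyl member's reaction forwards together with the cyclopropyl member's backwards. From the gas phase to the conductor-like model of toluene, +2.8 kcal/mol is the shift of the cyclopropyl member's reaction energy and +2.4 kcal/mol that of the tert-butyl member's: the difference goes from -0.7 kcal/mol to -1.1 kcal/mol, a change of 0.4 kcal/mol. The count for this class covers 381 pairs built from 354 reactions: the median shift of a reaction energy is 2.3 kcal/mol in size, the median change of a difference 0.3 kcal/mol; eight in ten differences change by 0.5 kcal/mol or less; a lower member can be named in the gas phase in 298 pairs: in the conductor-like model of toluene the same member is lower in 288, the other in none, and the call is too close in 10; this pair is one of the pairs counted for the class. For a pair of the class that was not counted, take the difference in the conductor-like model of toluene to be its value in the gas phase: within 0.5 kcal/mol of that value eight times out of ten; in 288 of the 298 ranked pairs the lower member stays the same; single reaction energies are shifted at least twice as much, 2.3 kcal/mol against 0.3 kcal/mol in the median; agreement between the two settings is counted; the accuracy of the continuum model is a separate matter. This pair: a change of 0.4 kcal/mol in the difference, within the 0.5 kcal/mol that covers eight pairs in ten; and a ranking is possible in the conductor-like model of toluene (the tert-butyl member lower) but not in the gas phase.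

How often such an estimate holds was counted on some computed cases of the class; for further cases it may hold less often.

On the same geometries the more reliable ωB97M-V/def2-TZVP gives gas-phase reaction energies of -64.9 kcal/mol for the cyclopropyl member and -65.5 kcal/mol for the tert-butyl member.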